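`CC(=O)[C:1](C(C)=O)=[S+:7][O-:5].FC(F)(F)[C:2]#[CH:8]`

Five atoms make up the ring in which the bonds change: C1, S7, O5, C2 and C8. Three of them come from one partner, two from the other. The step as drawn: `CC(=O)[C:1](C(C)=O)=[S+:7][O-:5].FC(F)(F)[C:2]#[CH:8]>>CC(=O)[C:1]1(C(C)=O)[S:7][O:5][C:2](C(F)(F)F)=[CH:8]1`. The step drawn here, read from left to right, is a 1,3-dipolar cycloaddition of a sulfine (a thiocarbonyl oxide) to an alkyne.

Reading the left side atom by atom. In `CC(=O)[C:1](C(C)=O)=[S+:7][O-:5]`, C1 carries two acetyl groups and is double-bonded to S7. S7 has a formal plus charge and is bound to O5, which has a formal minus charge. So the chain of C1, S7 and O5 is the three-atom part of the ring, with C1 and O5 as its two ends. In `FC(F)(F)[C:2]#[CH:8]`, the two alkyne carbons are C2 and C8. C2 bears the trifluoromethyl group, C8 bears the one hydrogen, and a triple bond joins them. That pair supplies the other two ring atoms.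

Now the right side, `CC(=O)[C:1]1(C(C)=O)[S:7][O:5][C:2](C(F)(F)F)=[CH:8]1`. The ring is closed and has five members, running C1, S7, O5, C2, C8 and back to C1. C1 keeps both acetyl groups and is now a ring carbon with four single bonds. S7 has single bonds to C1 and O5, and the formal charges are gone. C2 keeps the trifluoromethyl group, C8 keeps its hydrogen, and a double bond joins the two.

Two bonds form: C1-C8 and O5-C2. Note the pairing: C1 goes to C8, the carbon with the hydrogen, and O5 goes to C2, the carbon with the trifluoromethyl group. C1-S7 drops to a single bond. C8-C2 goes from triple to double.

Time to walk along the path, and two conventions go down here. What follows is electronic energy at B3LYP-D3(BJ)/def2-SVP in the gas phase, with each barrier counted from the complex of the two partners, wherever nothing else is named. Also, by bond order is meant the Wiberg bond order in the IAO basis, by charge the IAO charge. The path has a single stage.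

The atoms to look at are C1 with C8 and O5 with C2: at 1% of the stretch of the path in which the bonds change, the electronic energy at B3LYP-D3(BJ)/def2-SVP in the gas phase is 9.0 kcal/mol above the complex of the two partners, with C1-C8 at 2.68 Å (bond order 0.05), O5-C2 at 2.49 Å (0.06).

Where does the transition state lie? The transition state comes at 40% of the stretch of the path in which the bonds change. How high is it? The calculation gives a barrier that comes to 17.5 kcal/mol in electronic energy above the complex of the two partners at B3LYP-D3(BJ)/def2-SVP in the gas phase. Beside that stands a barrier that comes to 24.9 kcal/mol in electronic energy above the complex of the two partners at ωB97M-V/def2-TZVP//B3LYP-D3(BJ)/def2-SVP in the gas phase. How far have the two forming bonds come at that saddle point? At the transition state the two forming bonds stand, on average, at 30% of their change in bond order; under 40% counts as early and over 60% as late, so it is early; the per cent of the stretch measures something else, the place on the way.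

Now C1-C8 and O5-C2 once more, on the other side of the transition state: at 76% of the stretch of the path in which the bonds change, the electronic energy at B3LYP-D3(BJ)/def2-SVP in the gas phase is 11.0 kcal/mol below the complex of the two partners, with C1-C8 at 1.91 Å (bond order 0.78), O5-C2 at 1.59 Å (0.88). The path goes on beyond the point at 76% of that stretch: the energy there is still 46.8 kcal/mol above the minimum at the product end of the path. In the calculation the step has a reaction energy that comes to -57.8 kcal/mol in electronic energy between the minima at the two ends of the path at B3LYP-D3(BJ)/def2-SVP in the gas phase. A basis as small as def2-SVP describes oxidised sulfur poorly. With the geometries unchanged, a better level, ωB97M-V/def2-TZVP, gives this step a reaction energy of -51.5 kcal/mol.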